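Which bonds change in this isomerisation, what sits at the reacting atoms, and where does its barrier stand among steps of its kind? The reactant `C[O:4][CH:2](C)[C:9](C)(N)[CH2:3]N` has a methoxy group, through O4, on C2, and on the neighbouring C9 a methyl group, an amino group and an aminomethyl group, whose methylene carbon is C3; the product is `C[O:4][C:9](C)(N)[CH:2](C)[CH2:3]N`. A class here gathers steps in which the same bonds change; in this step a carbon-carbon bond forms, a carbon-oxygen bond forms, a carbon-carbon bond breaks and a carbon-oxygen bond breaks; its fellow members are steps that start from one molecule, from two public data sets, recomputed here. The sorting looks at the changing bonds and at which of them share an atom, at nothing beyond in the molecule; the members hold up to 10 non-hydrogen atoms. Beside O4, C2 holds one hydrogen and a methyl group, whereas C9 holds no hydrogen. O4 has a methyl carbon as its other neighbour, and C3 has an amino group as well as its two hydrogens. Neither molecule carries a formal charge, and the two are isomers. Between C2 and C9 the methoxy group and the aminomethyl group trade places: C2-O4 breaks, C9-C3 breaks, C2-C3 forms and C9-O4 forms. At the saddle point the reacting atoms C2, C3, C9 and O4 form a ring of four atoms. The product is new in two bonds: C9 now bears O4 and thereby an oxygen and a nitrogen on one carbon, and C2 now bears C3 beside its hydrogen and methyl group. Electronic energies in the gas phase, barriers from the minimum at the reactant end of the path; both levels on geometries from B3LYP-D3(BJ)/def2-SVP. From B3LYP/def2-SVP to B3LYP-D3(BJ)/def2-SVP this step's barrier goes from 78.6 kcal/mol to 77.5 kcal/mol: by -1.1 kcal/mol. That move has a median of -0.6 kcal/mol in its class (95 steps computed alike) and runs from -1.2 kcal/mol to 0.0 kcal/mol in eight of ten: this step lies inside that span. For a next step of this class computed alike, add the class's median to its barrier at B3LYP/def2-SVP and allow 0.6 kcal/mol either way for the barrier at B3LYP-D3(BJ)/def2-SVP: in the class itself that held for eight of ten or more of the steps. If nothing is added, this step's barrier at B3LYP/def2-SVP is 1.1 kcal/mol off the one at B3LYP-D3(BJ)/def2-SVP; adding the median gives 78.0 kcal/mol and leaves 0.5 kcal/mol: within the allowance. This step is one of the 95 steps counted.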